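The reactant `C1C[N:4]=[C:7]1[O:1][CH3:3]` is a four-membered ring in which C7 carries a methoxy group and is double-bonded to the ring nitrogen N4. The methyl carbon C3 hangs on O1, and O1 sits on C7, so C3 and N4 are separated by just two atoms. The product `C1C[N:4]([CH3:3])[C:7]1=[O:1]` keeps the same ring, but now the methyl group stands on N4 and C7 bears a carbonyl oxygen.

Reading the two drawings side by side gives the list of changes. C3-O1 breaks. C3-N4 forms. N4-C7 drops to a single bond, and C7-O1 rises to a double bond. The four reacting atoms, C3, O1, C7 and N4, make up a ring of four atoms at the transition state, with the methyl carbon held between oxygen and nitrogen. N4 has one ring methylene as its other neighbour, C7 the other ring methylene; nothing else sits on the reacting atoms.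

What does a methyl group look like when it is held between two atoms that are themselves joined through one carbon? How long are its two contacts there? For comparison, the calculation gives C3-O1 at 1.45 Å in the reactant as the data set optimised it and C3-N4 at 1.44 Å in the product as the data set optimised it. The saddle point shows lengths of 2.25 Å for C3-O1 and 2.29 Å for C3-N4 at the transition state.

Lengths alone do not say how much bonding is left, so bond orders are the next thing to ask for. A word on definitions: the charges are IAO charges and the bond orders are of Wiberg's kind, in the IAO basis, at B3LYP-D3(BJ)/def2-SVP on the data set's geometries. For the methyl carbon the calculation gives a bond order of 0.38 for C3-O1 at the transition state and a bond order of 0.42 for C3-N4. Which of the two has changed by the greater share? On that point, C3-O1 is further along than C3-N4 at the transition state. In shares, C3-O1 has made 59% of its change in bond order at the transition state, and C3-N4 has made 41% of its change in bond order. The backbone between oxygen and nitrogen shows a bond order of 1.52 for N4-C7 and a bond order of 1.45 for C7-O1. Does the saddle point look like either side? Here the two forming and breaking bonds have made 50% of their change in bond order on average, and the saddle point is central.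

Does the methyl group carry positive charge while it is held between the two atoms? The calculation puts -0.18 e on C3 in the reactant as the data set optimised it and -0.23 e on C3 at the transition state. For the oxygen that gives up the methyl group it finds -0.32 e on O1 in the reactant as the data set optimised it and -0.44 e on O1 at the transition state.

Now the cost. For the energies, barriers are counted from the reactant as the data set optimised it; unless something else is named they are given in electronic energy, in the gas phase, at B97-D3/def2-mSVP. The energies at B97-D3/def2-mSVP are those of the data set of Grambow, Pattanaik and Green; the set checked that the motion of the imaginary mode fits the bonds that change and reports no path followed down from the saddle point; bond orders, charges and any energy named at B3LYP-D3(BJ)/def2-SVP are ours, on the data set's geometries. The data set lists this step in the opposite direction: the side told here as the reactant is the one that it lists as the product, and the barrier told here is counted from the data set's own energies of the saddle point and of that side. How high is the barrier for this methyl transfer? The calculation gives a 47.0 kcal/mol barrier in electronic energy at B97-D3/def2-mSVP in the gas phase (above the reactant as the data set optimised it). How do the two sides compare? The answer is a -28.0 kcal/mol reaction energy in electronic energy at B97-D3/def2-mSVP in the gas phase (between the two sides as the data set optimised them). For the way back, with the methyl group returned from N4 to O1, the calculation gives a reverse barrier of 74.9 kcal/mol in electronic energy at B97-D3/def2-mSVP in the gas phase (above the product as the data set optimised it).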